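Which bonds have to be made and broken, atom by atom, in `C/[N+:5]([CH2-:6])=[CH:3]\C#N.COC[CH:7]=[CH2:9]>>COC[C@@H:7]1[CH2:6][N:5](C)[C@@H:3](C#N)[CH2:9]1`? The step drawn here, read from left to right, is a 1,3-dipolar cycloaddition of an azomethine ylide to an alkene. C3-C9 and C6-C7 are the two bonds that have to be made, and both are new on the product side. No drawn bond is gone outright: no atom leaves its partner. C9-C7 drops to a single bond. N5 and C3 are joined by a double bond on the left side and by a single bond on the right side. The left side holds two molecules. The ylide `[CH2-:6]/[N+:5](C)=[CH:3]/C#N` has the formal positive charge on N5, which also carries a methyl group; C6 is a methylene end with the formal negative charge, and C3 carries a cyano group and one hydrogen. The alkene `[CH2:9]=[CH:7]COC` is allyl methyl ether: C9 is its terminal methylene, and C7 carries one hydrogen and the methoxymethyl group. The right side holds one neutral molecule, the pyrrolidine `COC[C@H:7]1[CH2:9][C@H:3](C#N)[N:5](C)[CH2:6]1`. Its five-membered ring runs from N5 through C3, C9, C7 and C6 back to N5. C3 and C7 are stereocentres in this ring, each drawn with a defined configuration, and C6 and C9 are ring methylenes. The geometries come from B3LYP-D3(BJ)/def2-SVP and stay the same at both levels; each reaction energy is taken between the separate, relaxed molecules of the two sides; all energies are electronic energies in the gas phase. At B3LYP/def2-SVP this step's reaction energy is -52.8 kcal/mol; at B3LYP-D3(BJ)/def2-SVP it is -59.9 kcal/mol; that is a shift of -7.1 kcal/mol. Over 449 counted steps of this class, the median shift is -8.0 kcal/mol and eight of ten fall between -9.3 kcal/mol and -6.5 kcal/mol; this step is among those counted and lies inside that span. On a further step of the class, the estimate of the reaction energy at B3LYP-D3(BJ)/def2-SVP is the value at B3LYP/def2-SVP less 8.0 kcal/mol, give or take 1.5 kcal/mol, as far as that span reaches from the median; the margin tells how well the one level can stand in for the other in this class, not how accurate either is. Applied to this step, the rule turns -52.8 kcal/mol into -60.8 kcal/mol (less 8.0 kcal/mol), where B3LYP-D3(BJ)/def2-SVP gives -59.9 kcal/mol, 0.9 kcal/mol away, inside the margin.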